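`F[C@@:6]1(CC2CCCC2)[N:8]=[N:9]1`

Fluorine and a cyclopentylmethyl group sit on C6, the ring carbon of the reactant in `F[C@@:6]1(CC2CCCC2)[N:8]=[N:9]1>>F[C:6]CC1CCCC1.[N:8]#[N:9]`. As drawn, from left to right, this step is a loss of dinitrogen from a diazirine to a carbene. The reactant `F[C:6]1(CC2CCCC2)[N:8]=[N:9]1` has a three-membered ring of C6, N8 and N9, in which N8 and N9 are joined by a double bond and each is joined to C6 by a single bond. C6 has four single bonds and bears no hydrogen. The methylene carbon next to C6 carries two hydrogens and is joined to one carbon of a saturated five-membered ring. Neither ring nitrogen bears a substituent or a hydrogen, and no atom on either side of the reaction carries a formal charge. Two bonds break, C6-N8 and C6-N9, and the three-membered ring opens. N8 and N9 leave as the diatomic molecule `[N:8]#[N:9]`, where N8-N9 is drawn as a triple bond. In the other product, `F[C:6]CC1CCCC1`, C6 has two neighbours, fluorine and the methylene carbon, and it is the divalent carbon of the carbene. The geometries are those optimised in the gas phase, and a solvent model enters by single-point energies on them; one level serves throughout, B3LYP-D3(BJ)/def2-SVP, and the energies are electronic; each barrier stands above the reactant at its lowest located minimum. This step's barrier is 36.4 kcal/mol in a conductor-like polarizable continuum model of acetonitrile and 37.2 kcal/mol in the SMD (solvation model based on density) continuum model of acetonitrile, and the shift is +0.8 kcal/mol. Looking at all 105 counted steps of this class, the shifts centre on a median of +0.6 kcal/mol, with eight of ten inside +0.1 kcal/mol to +1.0 kcal/mol; this step belongs to those counted and lies within that span. Where a further step of this class comes in, add 0.6 kcal/mol to the value in the conductor-like model of acetonitrile, and the result estimates that step's barrier in the SMD model of acetonitrile, the margin being 0.5 kcal/mol (so far does the span reach from its median); no error of a continuum model is in that margin, only the spread of the shift; more than half of the median shift is margin here (0.5 kcal/mol of 0.6 kcal/mol): the direction carries to a further step, the size much less so. Worked through for this step, 36.4 kcal/mol plus 0.6 kcal/mol equals 37.0 kcal/mol; the calculation in the SMD model of acetonitrile gives 37.2 kcal/mol, a distance of 0.2 kcal/mol, inside the margin; with nothing added the gap would be 0.8 kcal/mol.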